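Notes on this step, for later. The forecaster could see the two structures and the bonds that change, but it could see no number from the calculation. The step as drawn: `Cl[C:1]([CH:8]=[C:3]=[O:9])=[O:5].C[C:10](CC(F)F)=[O:6]>>C[C@:10]1(CC(F)F)[O:5][C:1](Cl)=[CH:8][C:3](=[O:9])[O:6]1`.

As drawn, from left to right, this step is a [4+2] cycloaddition of an alpha-oxoketene with a carbonyl compound to a 1,3-dioxin-4-one.

Partner A is `[O:9]=[C:3]=[CH:8][C:1](=[O:5])Cl`, which bears C1, C3, O5, C8 and O9, and partner B is `C[C:10](=[O:6])CC(F)F`, which bears O6 and C10. In partner A, C1 bears the chlorine and O5, and C3 stands between C8 and O9. In partner B, C10 bears O6, a methyl group and a difluoroethyl group. Two bonds form, O5-C10 and C3-O6. C1-C8 rises to a double bond, while O5-C1, C8-C3 and C10-O6 each drop to a single bond. The product holds a six-membered ring with two oxygens in it.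

The forecaster reasoned that C3 would be the best electrophile present and that O6 would be an adequate nucleophile. It expected C3-O6 to be well advanced at the saddle point. The forecaster judged that the chlorine on C1 would make O5 a poor nucleophile. It guessed that C10 would be only moderately electrophilic, so O5-C10 should stay long at the saddle point. For the barrier, the forecaster reasoned that the electronic cost of the addition would be modest. The forecaster thought that a ketone would be less reactive than an aldehyde. It argued that bringing two molecules into one rigid arrangement would add an entropy penalty to that cost. The forecaster concluded that one advanced bond and one lagging bond would place the transition state as a whole at the centre of the path.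

Now the structure itself, starting with the bond on C3. The optimised saddle point has C3-O6 at 1.75 Å at the transition state. The forecast of 1.85 Å for C3-O6 came out 0.10 Å too long, which counts as a hit.

Then the bond on C10. Here the calculation finds O5-C10 at 2.22 Å. The forecast of 2.30 Å for O5-C10 came out 0.08 Å too long, which counts as a hit.

The closed ring carries C3-O6 at 1.38 Å at the product end of the path and O5-C10 at 1.46 Å.

On to the energy of the step. What follows is free energy (harmonic, 1 atm) at B3LYP-D3(BJ)/def2-SVP in the gas phase wherever nothing else is named, with each barrier counted from the separated molecules. Over the whole step the balance is a reaction energy of 0.3 kcal/mol in free energy (harmonic, 1 atm) between the separate, relaxed molecules of the two sides at B3LYP-D3(BJ)/def2-SVP in the gas phase. The saddle point on this path has a single imaginary frequency of 196i cm-1. The climb to it is a barrier in free energy (harmonic, 1 atm) above the separated molecules at B3LYP-D3(BJ)/def2-SVP in the gas phase that comes to 15.0 kcal/mol. The blind forecast of 24.0 kcal/mol for the barrier in free energy (harmonic, 1 atm) above the separated molecules at B3LYP-D3(BJ)/def2-SVP in the gas phase came out 9.0 kcal/mol too high.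

On the orbital side, partner B has the HOMO of partner B at -7.3 eV and partner A has the LUMO of partner A at -2.4 eV. The opposite pairing has the HOMO of partner A at -7.9 eV and the LUMO of partner B at -0.9 eV. The gap from the HOMO of partner B to the LUMO of partner A, 4.9 eV, is smaller than the gap from the HOMO of partner A to the LUMO of partner B, 7.0 eV.

What remains is the look of the saddle point. Bond orders are Wiberg bond orders in the IAO basis and charges are IAO charges. Between the partners, partner B has given up 0.25 e of charge at the transition state, and partner A has taken up 0.25 e of charge at the transition state. The ketone oxygen carries a charge of -0.43 e on O6 at the reactant end of the path and a charge of -0.33 e on O6 at the transition state. The other oxygen in the new ring carries a charge of -0.40 e on O5 at the reactant end of the path and a charge of -0.45 e on O5 at the transition state.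

The two forming bonds show a bond order of 0.45 for C3-O6 and a bond order of 0.14 for O5-C10. Inside partner A the same structure has a bond order of 1.28 for C1-C8, a bond order of 1.62 for O5-C1 and a bond order of 1.35 for C8-C3. Inside partner B it has a bond order of 1.56 for C10-O6. In the motion across the saddle, of the stretching of the two forming bonds in the imaginary mode, C3-O6 makes up 61%. Now the progress of each new bond: C3-O6 has made 46% of its change in bond order at the transition state, and O5-C10 has made 17% of its change in bond order. On average the two forming bonds stand at 31% of their change in bond order. The blind forecast that the transition state would be central does not hold: the saddle point is early.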